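The forecaster saw in `CCCCC#N` a chain that could fold back on itself and fall into two fragments. Written with its labels, the step is `C[CH2:9][CH2:4][CH2:6][C:8]#[N:1]>>C[CH:9]=[CH2:4].[NH:1]=[C:8]=[CH2:6]`. Six atoms make up the ring of the transition state: H9, C9, C4, C6, C8 and N1. The hydrogen H9 leaves C9 and goes over to the nitrogen of the cyano group, so C9-H9 breaks and N1-H9 forms. In the same step C4-C6 breaks, and the chain comes apart into `C=CC` and `C=C=N`.

The forecaster reasoned that the nitrogen of a cyano group should be a poor place to deliver a hydrogen. It reasoned that the lone pair would point away from the chain, so that the cyano group would have to bend to let N1 reach H9. That bending was expected to cost energy at the transition state. The forecaster argued further that the change as a whole should cost energy, since a carbon-carbon single bond would be given up and a nitrile would be traded for a tautomer thought to be the poorer of the two. The forecaster concluded that the transition state should look like the products and would therefore be late. From that it inferred that the hydrogen should have left C9 by a clear stretch and should be close to a bonding distance from N1. The hydrogen in question was expected to be hard to remove, and the forecaster expected a high barrier.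

Now to the calculation, geometry before energy. At the start the calculation gives C9-H9 at 1.10 Å at the reactant end of the path and C4-C6 at 1.54 Å. At the saddle point it gives 1.23 Å for N1-H9 and 1.47 Å for C9-H9 and 2.31 Å for C4-C6 at the transition state. The saddle point has a single imaginary frequency of 984i cm-1. In that motion the hydrogen does the moving: of the stretching of the three forming and breaking bonds in the imaginary mode, C9-H9 makes up 57%, and of the stretching of the three forming and breaking bonds in the imaginary mode, N1-H9 makes up 41%.

How far have the bonds changed by then? A word on the measures used: the bond orders are of Wiberg's kind, in the IAO basis and the charges are IAO charges, at B3LYP-D3(BJ)/def2-SVP. By these measures, the three forming and breaking bonds have made 62% of their change in bond order on average at the transition state. For the two breaking bonds, the bond order of C9-H9 at the transition state, 0.35, and that of C4-C6, 0.36, are about the same. The calculation also gives a synchronicity of 0.98 at the transition state, and along the path the bonds change in one stage.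

Then the cost. On the convention: unless something else is named, an energy here is an electronic energy at ωB97M-V/def2-TZVP on geometries from B3LYP-D3(BJ)/def2-SVP in the gas phase, and a barrier is counted from the minimum at the reactant end of the path. The calculation gives a 72.6 kcal/mol barrier in electronic energy above the minimum at the reactant end of the path at ωB97M-V/def2-TZVP//B3LYP-D3(BJ)/def2-SVP in the gas phase. For the whole change it gives a reaction energy of 45.6 kcal/mol in electronic energy between the minima at the two ends of the path at ωB97M-V/def2-TZVP//B3LYP-D3(BJ)/def2-SVP in the gas phase.

That leaves the guesses, one at a time. On the position of the saddle point: the blind forecast that the transition state would be late holds: this is a late transition state. On the new bond to nitrogen: the blind forecast of 1.25 Å for N1-H9 at the transition state came out 0.02 Å too long, which counts as a hit. On the bond that the hydrogen leaves: the forecast of 1.45 Å for C9-H9 came out 0.02 Å too short, which counts as a hit. On the height of the climb: the blind forecast of 70.0 kcal/mol for the barrier in electronic energy above the minimum at the reactant end of the path at ωB97M-V/def2-TZVP//B3LYP-D3(BJ)/def2-SVP in the gas phase came out 2.6 kcal/mol too low.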